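Start with what is drawn. The ring of `C[c:11]1[n:6][n:2][cH:1][n:5][n:7]1` has six atoms, four nitrogens and two carbons. C11 bears a methyl group and C1 bears a hydrogen, and each of these carbons has ring nitrogens on both sides. The partner is `[CH2:9]=[CH:4]N(C)C`. Its C4 bears a dimethylamino group, and C9, at the other end of the double bond, is a plain methylene end.

The step drawn here, read from left to right, is a Diels-Alder reaction of an azine with an alkene.

Two bonds form, C11-C9 and C1-C4. C9-C4 drops to a single bond. In the old ring, C11-N7, C11-N6, N5-C1 and N2-C1 drop to single bonds, while N7-N5 and N6-N2 rise to double bonds. The drawn product `CN(C)[C@H:4]1[CH2:9][C@:11]2(C)[N:6]=[N:2][C@H:1]1[N:5]=[N:7]2` therefore has C1 and C11 joined by three bridges: two of them are pairs of nitrogens, and the third runs through C4 and C9. C1 keeps its hydrogen, C11 keeps its methyl group, and C4 keeps its dimethylamino group.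

From these structures the forecaster reasoned that the four ring nitrogens would pull density from C1 and C11, and that the amino nitrogen would push its lone pair onto C9. It expected the pairing to behave like a nucleophilic attack by C9, so the two new bonds should not form in step. The forecaster judged that C4 would carry the developing positive charge beside the amino nitrogen. The forecaster thought the methyl group on C11 would hinder that carbon slightly, but it reasoned that the push from the amino group would outweigh this. The forecaster concluded that C11-C9 would change first, and that C1-C4 would stay long at the transition state. With so strong a pull and push, the barrier above the complex should be small. The transition state should come early for the same reason. The forecaster pictured a zwitterion-like contact there and not a half-formed ring. One would expect the path to run in two stages.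

Now to the path itself. The level is B3LYP-D3(BJ)/def2-SVP in the gas phase and the energies are given in electronic energy, unless something else is named; a barrier is counted from the complex of the two partners. The bond orders are of Wiberg's kind, in the IAO basis.

The two carbon-carbon contacts are what to watch, so begin with their lengths and bond orders close to the start of the stretch. 2% into the stretch of the path in which the bonds change, the electronic energy at B3LYP-D3(BJ)/def2-SVP in the gas phase stands at 4.3 kcal/mol above the complex of the two partners; C11-C9 is 2.55 Å long (bond order 0.09), C1-C4 is 2.83 Å long (0.04).

Where along the way is the top of the climb? The transition state comes at 40% of the stretch of the path in which the bonds change. How high is it? The calculation puts the top at a barrier of 12.9 kcal/mol in electronic energy above the complex of the two partners at B3LYP-D3(BJ)/def2-SVP in the gas phase. The same climb comes out as a barrier of 16.0 kcal/mol in electronic energy above the complex of the two partners at ωB97M-V/def2-TZVP//B3LYP-D3(BJ)/def2-SVP in the gas phase. The blind forecast of 9.0 kcal/mol for the barrier in electronic energy above the complex of the two partners at B3LYP-D3(BJ)/def2-SVP in the gas phase lies 3.9 kcal/mol under the calculated value. On position, the blind forecast that the transition state would be early holds: judged by how far the bond changes have come, the transition state is early. The forecast that the path would run in two stages does not hold: the path has a single stage.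

Do C11-C9 and C1-C4 change together or one after the other? C11-C9 reaches half of its change at 37% of the stretch of the path in which the bonds change. C1-C4 reaches half of its change at 74% of that stretch. C11-C9 is further along than C1-C4 at the transition state. The sequence: the blind forecast that C11-C9 would change before C1-C4 along the path holds: along the path C1-C4 lags behind C11-C9.

The next place to look is the far end of the stretch, with the same pair of contacts in view. 98% into the stretch of the path in which the bonds change, the electronic energy at B3LYP-D3(BJ)/def2-SVP in the gas phase stands at 0.2 kcal/mol above the complex of the two partners; C11-C9 is 1.57 Å long (bond order 0.92), C1-C4 is 1.73 Å long (0.78).

At 98% of that stretch the path is not yet at its end: the energy there lies 7.9 kcal/mol above the minimum at the product end of the path. The step as a whole has a reaction energy in electronic energy between the minima at the two ends of the path at B3LYP-D3(BJ)/def2-SVP in the gas phase that comes to -7.7 kcal/mol. On the same geometries the more reliable ωB97M-V/def2-TZVP gives this step a reaction energy of -13.9 kcal/mol.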